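Each of the two ketenes in `O=[C:6]=[CH:2]Cl.BrC=[C:8]=[O:3]>>O=[C:6]1[C@@H:2](Cl)/[C:8](=C\Br)[O:3]1` carries one halogen atom and one hydrogen on its terminal carbon, and each has a central carbon bonded to that terminal carbon and to the ketene oxygen. As drawn, from left to right, this step is a [2+2] cycloaddition of two ketenes to a 4-alkylidene beta-lactone (the diketene type). In chloroketene, the left-hand molecule, the terminal carbon C2 bears the chlorine atom and a hydrogen. C2 is joined by a double bond to the central carbon C6, which holds the oxygen of that ketene by a second double bond. That oxygen carries no label and remains a carbonyl oxygen on C6. In bromoketene, the right-hand molecule, the central carbon C8 is doubly bonded to O3 and to the terminal carbon that bears the bromine atom and a hydrogen. That terminal carbon is also unlabelled, and its double bond to C8 stays in place. Chloroketene reacts through C2-C6, its carbon-carbon double bond, and bromoketene through C8-O3, its carbon-oxygen double bond. Two bonds form. C2-C8 is a new bond between the chlorine-bearing carbon and the central carbon of bromoketene. C6-O3 is a new bond between the central carbon of chloroketene and the oxygen of bromoketene. In the same step, C2-C6 drops to a single bond and C8-O3 drops to a single bond. The product contains a new four-membered ring of C2, C6, O3 and C8. In this ring, C2 is a stereocentre bearing chlorine and hydrogen, C6 holds the carbonyl oxygen, O3 is the ring oxygen, and C8 carries an exocyclic double bond to the bromine-bearing carbon, drawn with a defined configuration. Barriers from the separated molecules, in electronic energy, in the gas phase, on geometries optimised at B3LYP-D3(BJ)/def2-SVP. This step's barrier reads 15.4 kcal/mol at B3LYP-D3(BJ)/def2-SVP and 17.1 kcal/mol at B3LYP-D3(BJ)/def2-TZVP, a move by +1.7 kcal/mol. Of its class 266 steps are computed alike: for them that move has a median of +2.5 kcal/mol, and eight of ten lie between +1.2 kcal/mol and +3.4 kcal/mol: this step lies inside that span. The barrier at B3LYP-D3(BJ)/def2-SVP with the class's median added came within 1.3 kcal/mol of the barrier at B3LYP-D3(BJ)/def2-TZVP in eight of ten or more of these steps: allow for as much on a next step of the class. On this step itself 15.4 kcal/mol with the median added gives 17.9 kcal/mol, 0.8 kcal/mol from the 17.1 kcal/mol at B3LYP-D3(BJ)/def2-TZVP: within that allowance.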